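You are looking at `COc1cc(OC)c[n:6]c1.C[C:8]1(C(F)(F)F)[O:3][O:7]1>>COc1cc(OC)c[n+:6]([O-:3])c1.C[C:8](C(F)(F)F)=[O:7]`, and the forecaster's first thought on seeing it was that the lone pair on N6 should attack O3 along the axis of the weak oxygen-oxygen bond. As drawn, from left to right, this step is an oxidation of a pyridine at nitrogen to its N-oxide by a dioxirane. Partner A is `COc1c[n:6]cc(OC)c1`, which bears N6, and partner B is `C[C:8]1(C(F)(F)F)[O:3][O:7]1`, which bears O3, O7 and C8.

That attack would push electrons onto O7, and C8 would then relax into a carbonyl with O7 once O3 left the ring. What should the trifluoromethyl group on C8 do? The forecaster reasoned that it would make the ring a very aggressive oxidant. It would pull electron density from the ring and would weaken the oxygen-oxygen bond further. The forecaster judged the nitrogen to be a decent nucleophile. The two methoxy groups should dampen that only slightly. How high should the barrier be? The forecaster expected a low one, in the range of fast peroxide oxidations of nitrogen bases.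

And where should the transition state lie? The forecaster reasoned that a weak peroxide bond would be traded for a strong carbonyl bond plus a nitrogen-oxygen bond, and that the step would be strongly downhill. Such a step should have an early transition state. The nitrogen should then still stand at a long distance from O3. The forecaster argued that rupture of O3-C8 would follow the oxygen-oxygen cleavage, so that bond should be only modestly longer than in the intact ring.

Now open the calculation. The setting, unless another is named: electronic energy, ωB97M-V/def2-TZVP//B3LYP-D3(BJ)/def2-SVP, the gas phase, with a barrier measured from the separated molecules. The search ends on a saddle point with a single imaginary frequency of 294i cm-1, and the path has a single stage. How high is the climb? One estimate is a barrier of 14.3 kcal/mol in electronic energy above the separated molecules at M06-2X/6-31G(d)//B3LYP-D3(BJ)/def2-SVP in the gas phase. The climb then comes to a barrier of 11.8 kcal/mol in electronic energy above the separated molecules at ωB97M-V/def2-TZVP//B3LYP-D3(BJ)/def2-SVP in the gas phase. The blind forecast of 8.0 kcal/mol for the barrier in electronic energy above the separated molecules at ωB97M-V/def2-TZVP//B3LYP-D3(BJ)/def2-SVP in the gas phase proved 3.8 kcal/mol too low. For the whole step, the balance is a reaction energy that comes to -28.4 kcal/mol in electronic energy between the separate, relaxed molecules of the two sides at ωB97M-V/def2-TZVP//B3LYP-D3(BJ)/def2-SVP in the gas phase.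

What does the saddle point look like? Start with the bond that forms, and with its end point: the path closes on N6-O3 at 1.28 Å at the product end of the path. The optimised structure has N6-O3 at 1.84 Å at the transition state. The forecast of 2.05 Å for N6-O3 proved 0.21 Å too long. In the ring, the calculation pairs O3-O7 at 1.50 Å at the reactant end of the path with O3-O7 at 1.90 Å at the transition state. At the carbon end of the ring you find O3-C8 at 1.38 Å at the reactant end of the path and O3-C8 at 1.43 Å at the transition state. The forecast of 1.52 Å for O3-C8 proved 0.09 Å too long, which counts as a hit.

What does reaching this geometry cost each partner? The electronic distortion energy of partner B at B3LYP-D3(BJ)/def2-SVP in the gas phase, 27.8 kcal/mol, is larger than that of partner A, 2.0 kcal/mol. Against that stands an electronic interaction energy of -30.4 kcal/mol between the two distorted partners at the transition state at B3LYP-D3(BJ)/def2-SVP in the gas phase.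

Which way do the electrons go? The gap from the HOMO of partner B to the LUMO of partner A at B3LYP-D3(BJ)/def2-SVP, 7.6 eV, is larger than the gap from the HOMO of partner A to the LUMO of partner B at B3LYP-D3(BJ)/def2-SVP, 4.8 eV. Charges are IAO charges and bond orders are Wiberg bond orders in the IAO basis, at B3LYP-D3(BJ)/def2-SVP. At the saddle point, partner A has given up 0.48 e of charge at the transition state, and partner B has taken up 0.48 e of charge at the transition state. Look at the atoms: the calculation sets N6 with a charge of -0.26 e at the reactant end of the path beside N6 with a charge of -0.01 e at the transition state. At the other ring oxygen, O7 with a charge of -0.22 e at the reactant end of the path stands beside O7 with a charge of -0.47 e at the transition state.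

How far has each bond come? The saddle point carries an N6-O3 bond order of 0.47, an O3-O7 bond order of 0.48 and an O3-C8 bond order of 0.86. Put as progress, N6-O3 has made 38% of its change in bond order; O3-O7 has made 52% of its change in bond order; O3-C8 has made 8% of its change in bond order. Along the path O3-C8 lags behind O3-O7. On average the three forming and breaking bonds stand at 33% of their change in bond order at the transition state, and the blind forecast that the transition state would be early holds: the saddle point is early.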